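`C[C:9](C)=[S+:1][O-:8].COC(=O)[C:5]#[C:7]C(F)(F)F`

Two methyl groups sit on C9 of the sulfine, and the alkyne carries a methyl ester group on C5 and a trifluoromethyl group on C7, as the reaction is drawn: `C[C:9](C)=[S+:1][O-:8].COC(=O)[C:5]#[C:7]C(F)(F)F>>COC(=O)[C:5]1=[C:7](C(F)(F)F)[C:9](C)(C)[S:1][O:8]1`. The step drawn here, read from left to right, is a 1,3-dipolar cycloaddition of a sulfine (a thiocarbonyl oxide) to an alkyne. In the sulfine the reacting atoms form a chain that runs C9, S1, O8. C9 bears no hydrogen: its two methyl groups and a double bond to S1 fill its valence. S1 carries a formal positive charge. O8 is bonded to S1 alone, by a single bond, and carries a formal negative charge. In the alkyne, C5 and C7 are joined by a triple bond, and neither carbon bears a hydrogen. C5 is attached to the carbonyl carbon of the ester group, which in turn bears a doubly bonded oxygen and a methoxy group. C7 is attached to the carbon of the trifluoromethyl group, with its three fluorines. Each partner has two different reacting ends, and the drawing pairs them in one way: C9 with C7, and O8 with C5. The carbon end of the sulfine thus meets the alkyne carbon that holds the trifluoromethyl group, and the oxygen end meets the alkyne carbon that holds the ester group. Two bonds form, C9-C7 and O8-C5. C9-S1 drops to a single bond. C7-C5, a triple bond in the alkyne, is a double bond in the product. At the saddle point the reacting atoms C5, C7, C9, S1 and O8 form a ring of five atoms. The product is a neutral ring: C5 now bears O8 and the ester group, C7 bears C9 and the trifluoromethyl group, and C9 bears S1, C7 and its two methyl groups. Counted from the separated molecules; in this class two molecules meet at the saddle point; all at B3LYP-D3(BJ)/def2-SVP in the gas phase, the geometries and harmonic frequencies too. The energy that vibrations keep at absolute zero, the zero-point energy, differs between starting point and saddle point: that difference is added. This reaction's barrier: 6.1 kcal/mol in electronic energy, 7.2 kcal/mol with zero-point energy; the correction is +1.1 kcal/mol. 615 reactions of the class are counted: their median correction is +1.0 kcal/mol, and four of five run from +0.7 kcal/mol to +1.3 kcal/mol. What to try on a further reaction of the class: add 1.0 kcal/mol, allow a margin of 0.3 kcal/mol; at least four cases in five stayed inside that. Here: 6.1 kcal/mol plus 1.0 kcal/mol makes 7.1 kcal/mol, against 7.2 kcal/mol computed: 0.1 kcal/mol apart, inside the margin.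

How often such an estimate holds was counted on some computed cases of the class; for further cases it may hold less often.

Oxidised sulfur needs a larger basis than def2-SVP. With the geometries unchanged, a better level, ωB97M-V/def2-TZVP, gives this step an electronic barrier of 16.6 kcal/mol.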